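Read the groups off the drawing: `Fc1c(F)c(F)c([C:4]#[N+:8][S-:5])c(F)c1F.C[C:2]#[C:3]CO>>C[c:2]1[s:5][n:8][c:4](-c2c(F)c(F)c(F)c(F)c2F)[c:3]1CO`. On C4 sits a pentafluorophenyl group, a benzene ring with five fluorines. C4 is triple-bonded to N8, which carries a formal positive charge and holds S5, a terminal sulfur with a formal negative charge. So this nitrile sulfide gives you a chain of three atoms, C4, N8 and S5, with a carbon at one end and a sulfur at the other. What about the other partner? It is an alkyne with a triple bond between C2 and C3. A methyl group sits on C2, and a hydroxymethyl group sits on C3.

Now turn to the right-hand side. The product as drawn is an isothiazole, a five-membered ring of three carbons, one nitrogen and one sulfur. Walk round it and you meet C2, S5, N8, C4 and C3, and then you are back at C2. Which ends have met? S5 now holds C2, the carbon with the methyl group, and C4, with its pentafluorophenyl group, now holds C3, the carbon with the hydroxymethyl group. So two new bonds have to form: S5-C2 and C4-C3. And the old triple bonds? C4-N8 and C3-C2 are triple as drawn on the left and ring bonds as drawn on the right. The formal charges on N8 and S5 are gone in the product. Every atom of both partners reappears on the right, and the hydroxyl group and the methyl group are drawn unchanged, so you are looking at an addition that closes a ring.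

Each number in a solvent rests on single points at the gas-phase geometries, in electronic energy at B3LYP-D3(BJ)/def2-SVP, and is set against the gas phase; the barrier is counted from the complex of the two partners; up to 0.5 kcal/mol counts as about the same. The calculation finds a barrier of 18.0 kcal/mol in the gas phase for this step. In acetonitrile the conductor-like model raises the barrier by 0.5 kcal/mol and SMD raises it by 0.9 kcal/mol: the first counts as about the same as in the gas phase. In toluene the conductor-like model raises the barrier by 0.2 kcal/mol and SMD raises it by 0.7 kcal/mol: the first counts as about the same as in the gas phase. Between the two solvents in the conductor-like model the barrier differs by 0.3 kcal/mol, which counts as about the same. By charge is meant the IAO charge. The labelled atoms are C2 and C3 of the alkyne and C4, N8 and S5 of the nitrile sulfide: C4-C3 and S5-C2 form, and C4-N8 and C3-C2 go from triple bonds as drawn to ring bonds. The labelled atoms bear about as much charge, whatever its sign, at the transition state as at the reactant end of the path. In every 100 steps computed alike whose labelled atoms bear about as much charge, signs aside, at the transition state, acetonitrile in the conductor-like model lowers the barrier in 46, raises it in 18 and leaves it about the same in 36: this step belongs to the 36 with about the same barrier; in SMD acetonitrile raises this step's barrier.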